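`C[C@H:1](/[N:8]=[NH+:9]\[CH-:2]O)[CH2:5]O`

Let us start with the bonds. In this step C2-C5 forms and C5-C1 breaks. Look at the labelled reaction, `C[C@H:1](/[N:8]=[NH+:9]\[CH-:2]O)[CH2:5]O>>C/[CH:1]=[N:8]\[NH:9][CH:2](O)[CH2:5]O`, and you see what that means: the hydroxymethyl carbon C5 leaves C1 and ends up on C2.

Where do these atoms sit? In the reactant `C[C@@H:1]([CH2:5]O)/[N:8]=[NH+:9]\[CH-:2]O`, C1 carries a methyl group, the hydroxymethyl group with C5, and the nitrogen N8. N8 is drawn with a double bond to N9, which bears a hydrogen and a formal positive charge. N9 is joined to C2, a carbon with a hydroxyl group and a formal negative charge. So the chain runs C1, N8, N9, C2, and C5 travels from one end of it to the other.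

What does the rest of the skeleton do? C1-N8 rises to a double bond. In the product `C/[CH:1]=[N:8]\[NH:9][CH:2](O)[CH2:5]O` the formal charges are gone, N8 and N9 are joined by a single bond as drawn, and C2 holds both its hydroxyl group and the newly arrived C5.

Now you have a carbon group moving along a chain of four atoms. How high is the barrier for that? And how much does the answer depend on the level that is asked? To talk about energies you need a convention, and here it is: the level is B3LYP-D3(BJ)/def2-SVP in the gas phase and the energies are given in electronic energy, unless something else is named; a barrier is counted from the minimum at the reactant end of the path.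

The saddle point and both minima were optimised once, and the other levels are single points on those structures. For the height, the calculation finds that with the saddle point and the minima on both sides kept as optimised at B3LYP-D3(BJ)/def2-SVP, the barrier in electronic energy above the minimum at the reactant end of the path in the gas phase comes to 57.6 kcal/mol at B3LYP-D3(BJ)/def2-SVP, 61.3 kcal/mol at M06-2X/def2-TZVP and 60.1 kcal/mol at ωB97M-V/def2-TZVP.

What about the energy between the two ends of the path? The geometry's own level yields a reaction energy of -36.4 kcal/mol in electronic energy between the minima at the two ends of the path at B3LYP-D3(BJ)/def2-SVP in the gas phase. Next you have a reaction energy of -39.7 kcal/mol in electronic energy between the minima at the two ends of the path at M06-2X/def2-TZVP//B3LYP-D3(BJ)/def2-SVP in the gas phase. The third value is a reaction energy of -40.5 kcal/mol in electronic energy between the minima at the two ends of the path at ωB97M-V/def2-TZVP//B3LYP-D3(BJ)/def2-SVP in the gas phase.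

Now set each of the other levels against the geometry's own level, in the same order. For the barrier, in electronic energy in the gas phase, the change from B3LYP-D3(BJ)/def2-SVP to M06-2X/def2-TZVP//B3LYP-D3(BJ)/def2-SVP raises the barrier, counted from the minimum at the reactant end of the path, by 3.7 kcal/mol. And for the remaining level, in electronic energy in the gas phase, the change from B3LYP-D3(BJ)/def2-SVP to ωB97M-V/def2-TZVP//B3LYP-D3(BJ)/def2-SVP raises the barrier, counted from the minimum at the reactant end of the path, by 2.5 kcal/mol.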